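What can the drawing alone tell, with `C(C)(N(c1cc(ccc1)-n1cnc2[c:4]([Cl:9])nc(nc21)C)CC)=O.n1ccc[n-:7]1>>c12c(n(cn2)-c2cc(ccc2)N(CC)C(=O)C)nc(C)n[c:4]1-[n:7]1cccn1.[Cl-:9]` in front of one? The forecaster thought that C4 should be strongly activated. It reasoned that charge pushed into the ring by the attack would land largely on electronegative nitrogens. The forecaster reasoned that the fused imidazole ring and its aryl substituent could take up charge as well. It judged that chloride would be a good leaving group. The forecaster pictured a transition state with the nucleophile and the leaving group both partly bonded to C4.

What would that cost in energy? The forecaster argued that the anion would have to give up part of its weak binding to the substrate. It reasoned that the anion would also have to localise its charge toward N7. From this cost the forecaster inferred a figure for the barrier.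

And how far should the two bonds have moved at that transition state? The forecaster expected C4-Cl9 to be stretched in it. It expected C4-N7 to be somewhat longer than in the product. It reasoned that the ring would absorb the charge well and that chloride would depart easily.

What happens here is an attack of an anionic nucleophile on a halogen-bearing aromatic carbon.

Which numbers can test all of this, and where do they come from? Behind the structures and energies stands OrbMol v2, which is a neural network potential. The zero is the partners' complex, with gas-phase electronic energy, except where stated.

The question of height comes first: how high does the barrier lie? The computation finds a barrier that comes to 15.5 kcal/mol. The blind guess of 9.5 kcal/mol for the barrier lies 6.0 kcal/mol under the calculated value. The balance of the whole step is a reaction energy of -21.5 kcal/mol between the two end minima, where the products remain together as one complex. The path started from a single initial conformer.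

The geometry of the saddle point is a separate question, and each changing bond needs two measures there, a distance and a bond order. GFN2-xTB supplied the Wiberg bond orders and the charges.

Take the bond that forms. What separates C4 from N7 in that picture? The optimised structure shows C4-N7 at 2.07 Å in the transition structure. The forecast of 1.90 Å for C4-N7 is 0.17 Å shorter than the calculated value. The comparison to set beside it is a C4-N7 distance of 1.40 Å at the product end of the path. And how much bond does the saddle point carry between these atoms? The answer is C4-N7 with a bond order of 0.34 in the transition structure.

Has charge moved between the partners in that picture? The pyrazolide has given up charge at the saddle point, and the substrate has taken up charge at the transition state.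

Now the bond that breaks. What does it retain at the saddle point? The calculation counts C4-Cl9 with a bond order of 0.92 at the saddle. Which distances go with it? The comparison here is between a C4-Cl9 distance of 1.73 Å at the reactant end and a C4-Cl9 distance of 1.76 Å at the transition state. The forecast of 1.97 Å for C4-Cl9 is 0.21 Å longer than the calculated value. The potential stands in for ωB97M-V with def2-TZVPD. The energy of the saddle point was lowered by three tenths of a kcal/mol, to match DFT on steps of this kind.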